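`N#CC[C@:6]1([F:1])[N:9]=[N:2]1`

Fluorine F1 and a methylene group bearing a cyano group sit on C6, the one carbon of the ring in the reactant, and N9 and N2 are its two ring neighbours: `N#CC[C@:6]1([F:1])[N:9]=[N:2]1>>N#CC[C:6][F:1].[N:9]#[N:2]`. As drawn, from left to right, this step is a loss of dinitrogen from a diazirine to a carbene. The reactant `N#CC[C:6]1([F:1])[N:9]=[N:2]1` is a three-membered ring of C6, N9 and N2, with a double bond drawn between the two nitrogen atoms. Neither ring nitrogen carries a substituent, and no hydrogen stands on C6. Two bonds break in this step: C6-N9 and C6-N2, the two bonds that join the ring carbon to nitrogen. N9 and N2 make up dinitrogen, `N#N`, drawn with a triple bond between them. In the other product, `N#CC[C:6][F:1]`, C6 is the carbene carbon, drawn with two neighbours, F1 and the methylene carbon. All barriers rest on electronic energies from B3LYP-D3(BJ)/def2-SVP; the structures are the gas-phase ones throughout, and a solvent model is laid on them in single-point calculations; a barrier is counted from the reactant at its lowest located minimum. For this step a barrier of 37.0 kcal/mol in a conductor-like polarizable continuum model of acetonitrile stands beside one of 38.1 kcal/mol in the SMD (solvation model based on density) continuum model of acetonitrile, a shift of +1.1 kcal/mol with the change of model. Across the 105 steps counted in this class, this change of model moves the barrier by +0.6 kcal/mol in the median; +0.1 kcal/mol to +1.0 kcal/mol covers eight of ten steps; this step belongs to those counted and lies above that span. If a further step of this class is in question, add 0.6 kcal/mol to its barrier in the conductor-like model of acetonitrile to estimate the one in the SMD model of acetonitrile, the margin being 0.5 kcal/mol, the span's greatest distance from the median; what the margin covers is the shift's spread among the counted steps, not a model's error; more than half of the median shift is margin here (0.5 kcal/mol of 0.6 kcal/mol): the direction carries to a further step, the size much less so. Taking this step as the case, 37.0 kcal/mol plus 0.6 kcal/mol is 37.6 kcal/mol; in the SMD model of acetonitrile the calculation finds 38.1 kcal/mol, so that 0.5 kcal/mol lies between the two, inside the margin; had nothing been added, 1.1 kcal/mol would lie between the two; a step past the span's end nearer the median may still be inside the margin, which goes by the longer side.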